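`C/C(C1OCCO1)=[C:2]1\[CH2:3][C:1](=O)[O:5]1`

I start with what sits where. The reactant holds a four-membered lactone ring. C2 belongs to that ring and carries an exocyclic double bond. The far carbon of that double bond bears a methyl group and a dioxolane ring. C3 is a methylene next to C2. C1 is the carbonyl carbon, bonded to C3 and O5. O5 is the ring oxygen, and it links C1 back to C2. I write the step down as drawn: `C/C(C1OCCO1)=[C:2]1\[CH2:3][C:1](=O)[O:5]1>>CC(C1OCCO1)=[C:2]=[CH2:3].O=[C:1]=[O:5]`. As drawn, from left to right, this step is a loss of carbon dioxide from a 4-alkylidene beta-lactone to an allene. Two bonds break, C3-C1 and O5-C2. C3-C2 gains double-bond character. C1-O5 rises to a double bond. C1 leaves with both its oxygens. C2 becomes the inner carbon of the allene and C3 its terminal carbon.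

The forecaster mistakenly reasoned that O5-C2 should be the weaker ring bond because C2 is trigonal, when in fact a trigonal carbon binds oxygen more strongly than a saturated one does. It expected O5-C2 to stretch first and C3-C1 to give way later. It reasoned that no intermediate would form and that one continuous motion would carry both bonds. The forecaster expected a central transition state, since both bonds should be well stretched before the allene would gain its stabilization. The forecaster expected a barrier below that of a saturated lactone, since the substituents on the exocyclic alkene should stabilize the developing charge.

Now I walk the path and commit to each stop. Barriers are counted from the minimum at the reactant end of the path; unless something else is named they are given in electronic energy, in the gas phase, at B3LYP-D3(BJ)/def2-SVP. The bond orders are of Wiberg's kind, in the IAO basis. I put my finger on C3-C1 and O5-C2. 27% into the stretch of the path in which the bonds change, the electronic energy at B3LYP-D3(BJ)/def2-SVP in the gas phase stands at 31.7 kcal/mol above the minimum at the reactant end of the path; C3-C1 is 1.55 Å long (bond order 0.89), O5-C2 is 1.90 Å long (0.64).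

Where does the transition state lie? The transition state comes at 57% of the stretch of the path in which the bonds change. I stay on the same two bonds, C3-C1 and O5-C2. 57% into the stretch of the path in which the bonds change, the electronic energy at B3LYP-D3(BJ)/def2-SVP in the gas phase stands at 46.0 kcal/mol above the minimum at the reactant end of the path; C3-C1 is 1.73 Å long (bond order 0.61), O5-C2 is 2.23 Å long (0.17).

Do O5-C2 and C3-C1 change together or one after the other? The blind forecast that O5-C2 would change before C3-C1 along the path holds: along the path C3-C1 lags behind O5-C2. I take each bond in turn, O5-C2 and then C3-C1. O5-C2 is half changed at 39% of the stretch of the path in which the bonds change; C3-C1 is half changed at 64% of that stretch.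

Is the transition state early, central or late? The blind forecast that the transition state would be central holds: judged by how far the bond changes have come at the transition state, 59% on average (under 40% early, over 60% late), the transition state is central; the per cent of the stretch says where it lies on the way, which is another measure. On the shape of the path, the blind forecast that the path would run in one stage holds: the path runs in one stage.

Now I ask how high the step stands. The calculation gives a barrier of 51.0 kcal/mol in electronic energy above the minimum at the reactant end of the path at ωB97M-V/def2-TZVP//B3LYP-D3(BJ)/def2-SVP in the gas phase. The path's own figure is a barrier of 46.0 kcal/mol in electronic energy above the minimum at the reactant end of the path at B3LYP-D3(BJ)/def2-SVP in the gas phase. The blind forecast of 33.0 kcal/mol for the barrier in electronic energy above the minimum at the reactant end of the path at B3LYP-D3(BJ)/def2-SVP in the gas phase lies 13.0 kcal/mol under the calculated value.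

At 57% of the stretch of the path in which the bonds change the path is not yet at its end: the energy there lies 53.0 kcal/mol above the minimum at the product end of the path. The step has a reaction energy in electronic energy between the minima at the two ends of the path at B3LYP-D3(BJ)/def2-SVP in the gas phase that comes to -7.0 kcal/mol.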